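`FC(F)(F)c1cccc([SiH2:9][CH2:5][C:6]#[N:2])c1`

In the reactant, Si9 carries two hydrogens, an aryl ring with a trifluoromethyl group, and the methylene carbon C5. C5 is bonded in turn to C6, the carbon of a cyano group whose nitrogen is N2. The step is drawn as `FC(F)(F)c1cccc([SiH2:9][CH2:5][C:6]#[N:2])c1>>FC(F)(F)c1cccc([SiH2:9][N:2]=[C:6]=[CH2:5])c1`. The step drawn here, read from left to right, is a 1,3 shift of silicon from carbon to nitrogen in alpha-silyl nitriles. As drawn, Si9-N2 forms and Si9-C5 breaks, while C5-C6 is single on the left and double on the right, and C6-N2 is triple on the left and double on the right.

From these structures one would expect silicon to start binding N2 while it is still attached to C5. The forecaster reasoned that silicon would tolerate an expanded coordination sphere. Si9-N2 should then change before Si9-C5 along the path. The forecaster judged the right-hand isomer to be the less stable of the two. That should place the transition state past the midpoint, and the early Si9-N2 contact should keep it from lying strongly toward the right-hand side. The forecaster concluded that the transition state would be central. The forecaster assumed a single transition state with no intermediate, and it concluded that the path would run in one stage. The forecaster judged that the cyclic arrangement of Si9, C5, C6 and N2 would make for a barrier of some height, and it estimated a figure for that barrier.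

Unless something else is named, an energy here is an electronic energy at B3LYP-D3(BJ)/def2-SVP in the gas phase and a barrier is counted from the minimum at the reactant end of the path. In what follows, by bond order is meant the Wiberg bond order in the IAO basis. Attention goes to Si9 and its distances to N2 and C5. In the calculation, once 1% of the stretch of the path in which the bonds change lies behind, the electronic energy at B3LYP-D3(BJ)/def2-SVP in the gas phase has come to 20.5 kcal/mol above the minimum at the reactant end of the path; Si9-N2 measures 2.84 Å (bond order 0.04), Si9-C5 measures 1.94 Å (0.76).

Where does the transition state lie? 39% of the stretch of the path in which the bonds change lies before the transition state. The blind forecast that the transition state would be central holds: the two forming and breaking bonds have made 49% of their change in bond order at the transition state, on average: by that measure (under 40% early, over 60% late) it is central; where it lies on the way, in per cent of the stretch, is another measure.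

In what sequence do Si9-C5 and Si9-N2 change? Si9-C5 has made half of its change by 30% of the stretch of the path in which the bonds change; Si9-N2 has made half of its change by 49% of that stretch. The blind forecast that Si9-N2 would change before Si9-C5 along the path is one that the numbers lean against: they put Si9-C5 ahead, though not by enough on every measure for a firm call. As for the profile of the energy, the forecast that the path would run in one stage holds: the path runs in one stage.

How high is the saddle point? The calculation arrives at a 50.1 kcal/mol barrier in electronic energy above the minimum at the reactant end of the path at ωB97M-V/def2-TZVP//B3LYP-D3(BJ)/def2-SVP in the gas phase. The path's own figure is a 53.2 kcal/mol barrier in electronic energy above the minimum at the reactant end of the path at B3LYP-D3(BJ)/def2-SVP in the gas phase. The blind forecast of 33.0 kcal/mol for the barrier in electronic energy above the minimum at the reactant end of the path at B3LYP-D3(BJ)/def2-SVP in the gas phase lies 20.2 kcal/mol under the calculated value.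

Next come the same two contacts of Si9, with N2 and with C5. Once 100% of the stretch of the path in which the bonds change lies behind, the electronic energy at B3LYP-D3(BJ)/def2-SVP in the gas phase has come to 15.0 kcal/mol above the minimum at the reactant end of the path; Si9-N2 measures 1.80 Å (bond order 0.76), Si9-C5 measures 3.44 Å (0.04). The path goes on beyond the point at 100% of that stretch: the energy there is still 7.4 kcal/mol above the minimum at the product end of the path. The step comes with a 7.6 kcal/mol reaction energy in electronic energy between the minima at the two ends of the path at B3LYP-D3(BJ)/def2-SVP in the gas phase.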